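Student: Here is the step I am looking at: `F[C:9]F.C[Si](C)(C)[C:6](C)=[CH2:8]>>C[Si](C)(C)[C@@:6]1(C)[C:9](F)(F)[CH2:8]1`. Which bonds change in it, and how high is the barrier?

Tutor: Let us begin with the bonds that have to be made. C9-C8 is a new bond and C9-C6 is a new bond, so two bonds form, and both of them end on the same carbon, C9. No drawn bond breaks outright: C8-C6 drops to a single bond.

Now read the atoms off the drawing, one at a time. On the left stands C9, a carbon that carries two fluorines and has only those two bonds. Its partner is an alkene, with C6 and C8 as the two carbons of the double bond. C6 carries a methyl group and a trimethylsilyl group, and the silicon of that group bears three methyl groups of its own. C8 is the methylene end, with two hydrogens. On the right, C6 has four neighbours: the methyl carbon, the silicon, C8 and C9. C8 keeps its two hydrogens and has C6 and C9 as its carbon neighbours. C9 keeps its two fluorines and has C6 and C8 as its carbon neighbours. The product holds a three-membered ring of carbon atoms.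

The step drawn here, read from left to right, is an addition of a singlet carbene to an alkene (cyclopropanation).

Now we can walk along the path. For all that comes now, unless something else is named, barriers are counted from the complex of the two partners and given in electronic energy, in the gas phase, at B3LYP-D3(BJ)/def2-SVP. Also, the bond orders are of Wiberg's kind, in the IAO basis.

Take C9 and its distances to C8 and C6: at 2% of the stretch of the path in which the bonds change, the electronic energy at B3LYP-D3(BJ)/def2-SVP in the gas phase is 1.0 kcal/mol above the complex of the two partners, with C9-C8 at 2.59 Å (bond order 0.10), C9-C6 at 2.94 Å (0.08).

Where does the transition state lie? The transition state lies at 39% of the stretch of the path in which the bonds change.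

How high does it stand? The calculation puts the climb at a 4.6 kcal/mol barrier above the complex of the two partners, in electronic energy at B3LYP-D3(BJ)/def2-SVP in the gas phase, next to a 10.5 kcal/mol barrier above the complex of the two partners, in electronic energy at ωB97M-V/def2-TZVP//B3LYP-D3(BJ)/def2-SVP in the gas phase.

How far have the two forming bonds come at that point? The two forming bonds have made 39% of their change in bond order at the transition state, on average: by that measure (under 40% early, over 60% late) it is early; where it lies on the way, in per cent of the stretch, is another measure.

Keep your eye on C9, the carbon that carries both fluorines. Look again at its bonds to C8 and C6: at 99% of the stretch of the path in which the bonds change, the electronic energy at B3LYP-D3(BJ)/def2-SVP in the gas phase is 33.4 kcal/mol below the complex of the two partners, with C9-C8 at 1.47 Å (bond order 1.01), C9-C6 at 1.75 Å (0.83).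

From the point at 99% of that stretch the energy has 18.6 kcal/mol yet to fall to the minimum at the product end of the path. The calculation gives a -52.0 kcal/mol reaction energy between the minima at the two ends of the path, in electronic energy at B3LYP-D3(BJ)/def2-SVP in the gas phase.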